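In `CS[C:2](=[S:9])[O:4][CH2:1]/[CH:3]=[CH:6]/C=O>>CS[C:2]([S:9][C@H:6](C=O)[CH:3]=[CH2:1])=[O:4]`, the new bond S9-C6 forms and O4-C1 breaks. Read across the arrow, the sulfur S9 starts doubly bonded to C2 and ends singly bonded to it, while the oxygen O4 starts on C1 and ends doubly bonded to C2. So S9-C2 drops to a single bond and C2-O4 rises to a double bond. Along the carbon chain, C3-C6 drops to a single bond and C1-C3 rises to a double bond. The methylthio group on C2 and the carbonyl group on C6 keep their bonds as drawn. The step drawn here, read from left to right, is a [3,3] rearrangement of an O-allylic thiono compound to the S-allylic thiolo compound, drawn as one step.

What shape do the reacting atoms take at the saddle point? The saddle point and the minima on both sides were optimised at B3LYP-D3(BJ)/def2-SVP. At the saddle point the reacting atoms form a ring of six atoms, in a boat shape: they lie roughly as in the boat form of cyclohexane. The non-reacting carbonyl group on C6 is s-cis, with its oxygen on the same side of its bond to C6 as the double bond C3-C6.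

How high is that saddle point above the reactant? The setting, unless another is named: electronic energy, B3LYP-D3(BJ)/def2-SVP, the gas phase, with a barrier measured from the reactant at its lowest located minimum. The calculation gives a barrier of 26.9 kcal/mol above the reactant at its lowest located minimum, in electronic energy at B3LYP-D3(BJ)/def2-SVP in the gas phase.

The other levels are single points on those same geometries. What does each of them give for the barrier? One of them returns a barrier of 35.0 kcal/mol above the reactant at its lowest located minimum, in electronic energy at ωB97X-D/def2-SVP//B3LYP-D3(BJ)/def2-SVP in the gas phase. The other yields a barrier of 33.7 kcal/mol above the reactant at its lowest located minimum, in electronic energy at ωB97M-V/def2-TZVP//B3LYP-D3(BJ)/def2-SVP in the gas phase.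

The next question is the reaction energy: what separates the product from the reactant at each level? Computed on these geometries, the step has a reaction energy of -8.0 kcal/mol between the reactant and the product, each at its lowest located minimum, in electronic energy at B3LYP-D3(BJ)/def2-SVP in the gas phase. With the first of the single points comes a reaction energy of -7.8 kcal/mol between the reactant and the product, each at its lowest located minimum, in electronic energy at ωB97X-D/def2-SVP//B3LYP-D3(BJ)/def2-SVP in the gas phase. With the second comes a reaction energy of -9.8 kcal/mol between the reactant and the product, each at its lowest located minimum, in electronic energy at ωB97M-V/def2-TZVP//B3LYP-D3(BJ)/def2-SVP in the gas phase.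

That leaves the barrier once more: how large is the shift from the level of the geometry to each single point? Taken in the same order, in electronic energy in the gas phase, the change from B3LYP-D3(BJ)/def2-SVP to ωB97X-D/def2-SVP//B3LYP-D3(BJ)/def2-SVP raises the barrier, counted from the reactant at its lowest located minimum, by 8.1 kcal/mol. For the remaining single point, in electronic energy in the gas phase, the change from B3LYP-D3(BJ)/def2-SVP to ωB97M-V/def2-TZVP//B3LYP-D3(BJ)/def2-SVP raises the barrier, counted from the reactant at its lowest located minimum, by 6.8 kcal/mol.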